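Look at the two ends of the chain in `CCC[C:7]#[N+:9][CH-:5]/[CH:6]=[N:2]/C>>CCC[c:7]1[n:9][cH:5][cH:6][n:2]1C`: a propyl group sits on C7 and a methyl group sits on N2. Between those two atoms run N9, C5 and C6. N9 carries the formal plus charge, and C5, with its one hydrogen, carries the formal minus charge. The step drawn here, read from left to right, is a ring closure of a C-imidoyl nitrile ylide to an imidazole. The new bond is C7-N2, and it closes a ring of five atoms: C7, N9, C5, C6 and N2. In the drawn structures, C5-C6 rises to a double bond and C6-N2 drops to a single bond. C7-N9 starts as a triple bond and ends as a ring bond. The propyl and methyl groups stay where they are, now on neighbouring ring atoms.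

Anyone planning to make this ring wants to know two things. How high is the barrier to closing C7-N2, and how much energy is released on the way to the ring? And how far do those two numbers differ from one level to the next?

The saddle point and the minima on both sides were optimised at B3LYP-D3(BJ)/def2-SVP, and every other level is a single point on those geometries. Unless something else is named, an energy here is an electronic energy at B3LYP-D3(BJ)/def2-SVP in the gas phase and a barrier is counted from the reactant at its lowest located minimum. The calculation gives the ring closure a barrier that comes to 3.6 kcal/mol above the reactant at its lowest located minimum, in electronic energy at B3LYP-D3(BJ)/def2-SVP in the gas phase. The ring comes with a -56.8 kcal/mol reaction energy between the reactant and the product, each at its lowest located minimum, in electronic energy at B3LYP-D3(BJ)/def2-SVP in the gas phase.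

Now a second functional on the same basis set. For the ring closure, PBE0-D3(BJ)/def2-SVP has a barrier that comes to 3.4 kcal/mol above the reactant at its lowest located minimum, in electronic energy at PBE0-D3(BJ)/def2-SVP//B3LYP-D3(BJ)/def2-SVP in the gas phase. The ring comes with a -64.2 kcal/mol reaction energy between the reactant and the product, each at its lowest located minimum, in electronic energy at PBE0-D3(BJ)/def2-SVP//B3LYP-D3(BJ)/def2-SVP in the gas phase. Going from B3LYP-D3(BJ)/def2-SVP to PBE0-D3(BJ)/def2-SVP//B3LYP-D3(BJ)/def2-SVP, in electronic energy in the gas phase, moves the barrier, counted from the reactant at its lowest located minimum, by 0.2 kcal/mol: the two values count as about the same.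

A third functional stays on that basis set. The ring closure now has a barrier that comes to 3.1 kcal/mol above the reactant at its lowest located minimum, in electronic energy at ωB97X-D/def2-SVP//B3LYP-D3(BJ)/def2-SVP in the gas phase. The ring comes with a -65.9 kcal/mol reaction energy between the reactant and the product, each at its lowest located minimum, in electronic energy at ωB97X-D/def2-SVP//B3LYP-D3(BJ)/def2-SVP in the gas phase. Going from B3LYP-D3(BJ)/def2-SVP to ωB97X-D/def2-SVP//B3LYP-D3(BJ)/def2-SVP, in electronic energy in the gas phase, moves the barrier, counted from the reactant at its lowest located minimum, by 0.5 kcal/mol: the two values count as about the same.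

What happens when that functional is kept and the basis set is changed? The ring closure has a barrier that comes to 2.5 kcal/mol above the reactant at its lowest located minimum, in electronic energy at ωB97X-D/6-311+G(d,p)//B3LYP-D3(BJ)/def2-SVP in the gas phase. The ring comes with a -64.1 kcal/mol reaction energy between the reactant and the product, each at its lowest located minimum, in electronic energy at ωB97X-D/6-311+G(d,p)//B3LYP-D3(BJ)/def2-SVP in the gas phase.

One more functional remains on that second basis set. Here the ring closure has a barrier that comes to 3.1 kcal/mol above the reactant at its lowest located minimum, in electronic energy at M06-2X/6-311+G(d,p)//B3LYP-D3(BJ)/def2-SVP in the gas phase. The ring comes with a -64.0 kcal/mol reaction energy between the reactant and the product, each at its lowest located minimum, in electronic energy at M06-2X/6-311+G(d,p)//B3LYP-D3(BJ)/def2-SVP in the gas phase. Going from B3LYP-D3(BJ)/def2-SVP to M06-2X/6-311+G(d,p)//B3LYP-D3(BJ)/def2-SVP, in electronic energy in the gas phase, moves the barrier, counted from the reactant at its lowest located minimum, by 0.5 kcal/mol: the two values count as about the same.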